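`CC(C)C/[C:7](=[CH:3]/[O:4][C:1](C)=O)[C:8](C)=[O:9]>>CC(C)C/[C:7]([CH:3]=[O:4])=[C:8](\C)[O:9][C:1](C)=O`

`CC(C)O/[C:7](=[CH:3]/[O:4][C:1](C)=O)[C:8](C)=[O:9]>>CC(C)O/[C:7]([CH:3]=[O:4])=[C:8](\C)[O:9][C:1](C)=O`

The two reactions shown share their class: either one, taken from left to right as drawn, is a 1,5-shift of an acyl group between the two oxygens of an enol ester of a 1,3-dicarbonyl compound.

The one change between the two structures is the group on C7: an isobutyl group in the isobutyl member, an isopropoxy group in the isopropoxy member. On the left-hand side of each reaction stands an enol ester with a ketone carbonyl at C8: the acetyl group is on O4, O4 is on C3, and C3 is double-bonded to C7. On the right-hand side stands an enol ester with an aldehyde carbonyl at C3: the acetyl group is on O9, O9 is on C8, and C8 is double-bonded to C7. In both members the right-hand side has the O9-C1 bond, which the left-hand side lacks, and the O4-C1 bond is gone. C3-O4 rises to a double bond and C8-C7 rises to a double bond, while O9-C8 drops to a single bond and C7-C3 drops to a single bond. The changed group sits on C7 on each side, an atom whose bonds to C3 and C8 change. The isobutyl group is joined to C7 through its methylene carbon, the isopropoxy group through its oxygen. C3 lies between the group and O4, C8 lies between the group and O9, and C1 lies beyond the oxygen that holds it.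

Both reaction energies are defined alike: the difference between the reactant and the product, each at its lowest located minimum, with the left-hand side subtracted; the reaction energies compared come from the single level B3LYP-D3(BJ)/def2-SVP, for the gas phase; a difference of 1.0 kcal/mol or less is too close to call; above that, the lower reaction energy is the more negative or less positive one; structures are not part of the comparison: reactants and products are those of B3LYP-D3(BJ)/def2-SVP, and so are the harmonic frequencies; each free energy is that of ideal gases at 1 atm and 298.15 K.

Taken in electronic energy, the reaction energy is 3.1 kcal/mol in the isobutyl member's case and 0.0 kcal/mol in the isopropoxy member's: a difference of 3.1 kcal/mol, and the isopropoxy member lies lower.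

In free energy the isobutyl member shows a reaction energy of 3.8 kcal/mol, the isopropoxy member one of 0.9 kcal/mol: a difference of 2.9 kcal/mol, and the isopropoxy member lies lower.

The difference, the isopropoxy member's reaction energy less the isobutyl member's, is itself a reaction energy: that of a formal exchange, the isopropoxy member's reaction run forwards and the isobutyl member's run backwards.

As the kind of energy changes, the isobutyl member's reaction energy shifts by +0.7 kcal/mol, the isopropoxy member's by +0.9 kcal/mol; that takes the difference from -3.1 kcal/mol to -2.9 kcal/mol: a change of 0.2 kcal/mol.

For this class the count runs over 294 pairs, which draw on 224 reactions: a reaction energy shifts by 0.4 kcal/mol in the median, a difference by 0.4 kcal/mol (sizes only); eight in ten differences change by 0.8 kcal/mol at most; a lower member can be named in electronic energy in 76 pairs: in free energy the same member is lower in 54, the other in none, and the call is too close in 22; that count includes this pair.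

For one more pair from the class, carry the difference in electronic energy over unchanged; eight times out of ten the difference in free energy lies within 0.8 kcal/mol of that; of the 76 ranked pairs the ranking survives in 54; single reaction energies are shifted no more than differences in this class: 0.4 kcal/mol against 0.4 kcal/mol in the median; whether the harmonic treatment is right in itself, these counts do not say.

Carried over unchanged, this pair's difference would be off by 0.2 kcal/mol, within the 0.8 kcal/mol allowed; the ranking is the same both times: the isopropoxy member lies lower in electronic energy and in free energy.

How often such an estimate holds was counted on some computed cases of the class; for further cases it may hold less often.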